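`COC[C@@H:3](C)[C:9]#[N:5]`

Two bonds have to be dealt with. C3-C9 breaks, and C3-N5 forms. Nothing else on the skeleton is redrawn: the cyano group, held to C3 through its carbon C9, lets go there and is taken up again through its nitrogen N5. In the drawn product N5 carries a formal positive charge and C9 a formal negative one, and the triple bond between them is drawn as before. Written out for one member, the reaction is `COC[C@@H:3](C)[C:9]#[N:5]>>COC[C@@H:3](C)[N+:5]#[C-:9]`.

What is common to the five members, and what is not? C3 bears in each of them a hydrogen, a methyl group, the cyano group and one further group. Only that further group varies, and it is bonded directly to C3, the atom that takes part in both changing bonds. In `COC[C@@H:3](C)[C:9]#[N:5]` it is methoxymethyl: a methylene on C3, then an ether oxygen. In `C[C@@H](O)[C@@H:3](C)[C:9]#[N:5]` it is 1-hydroxyethyl: the carbon on C3 carries a hydroxyl group and a methyl group. In `CCC[C@@H:3](C)[C:9]#[N:5]` it is propyl, a plain chain of three carbons. In `CC(C)[C@@H:3](C)[C:9]#[N:5]` it is isopropyl, branched at the carbon next to C3. In `CC(=O)[C@@H:3](C)[C:9]#[N:5]` it is acetyl, which puts a carbonyl carbon on C3.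

How can they be grouped as drawn? Propyl and isopropyl contain carbon and hydrogen only. Methoxymethyl and 1-hydroxyethyl each have an oxygen singly bonded to the carbon attached to C3. Acetyl alone has a doubly bonded oxygen on that carbon. A second grouping goes by branching: the carbon attached to C3 is a methylene in methoxymethyl and propyl, and it carries two further heavy atoms in the other three.

What has to be known before any of this can be weighed? The height of the climb in each member, and the convention in which it is counted: energies are given in electronic energy at ωB97M-V/def2-TZVP//B3LYP-D3(BJ)/def2-SVP in the gas phase, unless something else is named, and a barrier is counted from the minimum at the reactant end of the path. With that fixed, the five members line up as follows, in rising order of the barrier in electronic energy above the minimum at the reactant end of the path at ωB97M-V/def2-TZVP//B3LYP-D3(BJ)/def2-SVP in the gas phase: the acetyl member, 56.2 kcal/mol, and the methoxymethyl member, 56.9 kcal/mol, and the propyl member, 57.0 kcal/mol, and the 1-hydroxyethyl member, 57.1 kcal/mol, and the isopropyl member, 57.1 kcal/mol, about the same. How wide is that spread? The computed barriers span a range of 0.9 kcal/mol between the lowest and the highest value of the barrier in electronic energy above the minimum at the reactant end of the path at ωB97M-V/def2-TZVP//B3LYP-D3(BJ)/def2-SVP in the gas phase in the series.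

Which other quantity changes from member to member? The reaction energy is the one to ask about next. The isonitrile ends of the five paths stand, in rising order of the reaction energy in electronic energy between the minima at the two ends of the path at ωB97M-V/def2-TZVP//B3LYP-D3(BJ)/def2-SVP in the gas phase: the propyl member, 18.9 kcal/mol, and the 1-hydroxyethyl member, 19.0 kcal/mol, and the isopropyl member, 19.0 kcal/mol, and the methoxymethyl member, 19.1 kcal/mol, and the acetyl member, 19.7 kcal/mol, about the same.

Where along the path does the saddle point lie? To speak of that, a word on the yardstick is needed: the charges are IAO charges and the bond orders are of Wiberg's kind, in the IAO basis, at B3LYP-D3(BJ)/def2-SVP. On position, the transition state is central in all five members. How far have the bonds come? For the ether-bearing group, the two forming and breaking bonds have made 50% of their change in bond order on average at the transition state of the methoxymethyl member. For the group with the carbonyl carbon, the two forming and breaking bonds have made 50% of their change in bond order on average at the transition state of the acetyl member. For the branched hydrocarbon group, the two forming and breaking bonds have made 52% of their change in bond order on average at the transition state of the isopropyl member.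

How evenly do the two bonds share that change? The calculation gives a synchronicity of 0.89 at the transition state of the methoxymethyl member, a synchronicity of 0.88 at the transition state of the 1-hydroxyethyl member and a synchronicity of 0.89 at the transition state of the acetyl member. The two hydrocarbon groups show a synchronicity of 0.86 at the transition state of the propyl member and a synchronicity of 0.85 at the transition state of the isopropyl member.

One question is left: where does the charge lie while the cyano group is between its two points of attachment? C3 is the atom next to the varied group, and it is the one to look at. The members with singly bonded oxygen have a charge of 0.04 e on C3 at the transition state of the methoxymethyl member and a charge of 0.02 e on C3 at the transition state of the 1-hydroxyethyl member. The hydrocarbon members carry a charge of 0.05 e on C3 at the transition state of the propyl member and a charge of 0.04 e on C3 at the transition state of the isopropyl member. With the carbonyl carbon attached, there is a charge of -0.01 e on C3 at the transition state of the acetyl member. And the migrating group itself? In that same member it holds a charge of -0.08 e on C9 and a charge of -0.22 e on N5, and for comparison the straight-chain case has a charge of -0.10 e on C9 at the transition state of the propyl member and a charge of -0.24 e on N5.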